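In `O=[c:6]1[o:7][n:4][c:8](-[c:3]2ccc(Cc3ccccc3)nc2)[o:1]1>>O=[C:6]=[O:7].c1ccc(Cc2cc[c:3]([N:4]=[C:8]=[O:1])cn2)cc1`, C3-N4 forms, and C3-C8, N4-O7 and C6-O1 break. The step drawn here, read from left to right, is a loss of carbon dioxide from a dioxazolone to an isocyanate (the Lossen type). The left side is a five-membered ring of O1, C6, O7, N4 and C8, with a carbonyl oxygen on C6. C8 is joined through C3 to a pyridine ring that carries a benzyl group. On the right side, C3 is bonded to N4. C6 has left with O7 as carbon dioxide, and O1 remains on C8. C8-O1 rises to a double bond, and O7-C6 rises to a double bond.

When planning a reaction, I want one number for a step like this: the barrier. How high is it? From which starting point is it counted? How much does it move when the energies come from another method?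

Energies are given in electronic energy at ωB97M-V/def2-TZVP//B3LYP-D3(BJ)/def2-SVP in the gas phase, unless something else is named, and a barrier is counted from the reactant at its lowest located minimum. For this ring, the calculation finds a barrier in electronic energy above the reactant at its lowest located minimum at ωB97M-V/def2-TZVP//B3LYP-D3(BJ)/def2-SVP in the gas phase that comes to 45.0 kcal/mol.

A barrier needs a zero, and this step offers a second candidate. The path has a minimum of its own at its reactant end. Read that way, the same saddle point has a barrier in electronic energy above the minimum at the reactant end of the path at ωB97M-V/def2-TZVP//B3LYP-D3(BJ)/def2-SVP in the gas phase that comes to 44.7 kcal/mol.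

Now for the same structures with other methods. With the saddle point and the minima on both sides kept as optimised at B3LYP-D3(BJ)/def2-SVP, the barrier in electronic energy above the reactant at its lowest located minimum in the gas phase comes to 42.2 kcal/mol at B3LYP-D3(BJ)/def2-SVP, 37.8 kcal/mol at B3LYP-D3(BJ)/def2-TZVP, 47.1 kcal/mol at M06-2X/6-311+G(d,p), 49.2 kcal/mol at ωB97X-D/def2-SVP and 45.0 kcal/mol at ωB97M-V/def2-TZVP.

Each entry can also be set against the method that built the structures. Three switches are worth reading one by one. For the first switch, in electronic energy in the gas phase, the change from B3LYP-D3(BJ)/def2-SVP to B3LYP-D3(BJ)/def2-TZVP//B3LYP-D3(BJ)/def2-SVP lowers the barrier, counted from the reactant at its lowest located minimum, by 4.4 kcal/mol. For the second switch, in electronic energy in the gas phase, the change from B3LYP-D3(BJ)/def2-SVP to M06-2X/6-311+G(d,p)//B3LYP-D3(BJ)/def2-SVP raises the barrier, counted from the reactant at its lowest located minimum, by 4.9 kcal/mol. For the third switch, in electronic energy in the gas phase, the change from B3LYP-D3(BJ)/def2-SVP to ωB97X-D/def2-SVP//B3LYP-D3(BJ)/def2-SVP raises the barrier, counted from the reactant at its lowest located minimum, by 7.0 kcal/mol.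

Where does the step lead, once carbon dioxide has gone and the isocyanate is left? The step has a reaction energy in electronic energy between the minima at the two ends of the path at ωB97M-V/def2-TZVP//B3LYP-D3(BJ)/def2-SVP in the gas phase that comes to -40.8 kcal/mol. The path also shows a reaction energy in electronic energy between the minima at the two ends of the path at B3LYP-D3(BJ)/def2-SVP in the gas phase that comes to -46.3 kcal/mol.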